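Notes to self on this one. Bonds to make in `[CH:2]#[N+:9][NH-:1].CN(C)C(=O)[C:8](C)=[CH2:6]>>CN(C)C(=O)[C@@:8]1(C)[NH:1][N:9]=[CH:2][CH2:6]1`: C2-C6 and N1-C8; no bond drawn on the left is lost outright.

The step drawn here, read from left to right, is a 1,3-dipolar cycloaddition of a nitrile imine to an alkene.

On the left, the nitrile imine `[CH:2]#[N+:9][NH-:1]` is a chain of three atoms: C2 carries one hydrogen and a triple bond to N9, N9 carries the formal plus charge, and N1 carries one hydrogen and the formal minus charge. Its partner `[CH2:6]=[C:8](C)C(=O)N(C)C` is the alkene: C6 is a methylene end, double-bonded to C8, and C8 carries a methyl group and the dimethylamide group, attached through the carbonyl carbon. On the right stands one neutral molecule, `CN(C)C(=O)[C@:8]1(C)[CH2:6][CH:2]=[N:9][NH:1]1`, with a ring of five atoms running N1, N9, C2, C6, C8. C6-C8 drops to a single bond. C2-N9 drops from triple to double as drawn, and it is the one double bond in the ring. C8 ends up with four different neighbours: N1, C6, the methyl group and the dimethylamide group. The product is drawn as a single stereoisomer at that centre.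

Electronic energies in the gas phase are used throughout; only the level of the energy changes: the geometries are those of B3LYP-D3(BJ)/def2-SVP; each reaction energy is taken between the separate, relaxed molecules of the two sides. This step's reaction energy is -55.7 kcal/mol at B3LYP/def2-SVP and -62.9 kcal/mol at B3LYP-D3(BJ)/def2-SVP: the reaction energy shifts by -7.2 kcal/mol. For this class (323 counted steps), the median shift is -7.1 kcal/mol, with eight of ten between -9.2 kcal/mol and -5.6 kcal/mol; this step, one of those counted, lies inside that span. For a further step of this class, its reaction energy at B3LYP/def2-SVP less 7.1 kcal/mol stands for the one at B3LYP-D3(BJ)/def2-SVP, give or take 2.1 kcal/mol, that span's farthest reach from its median; the margin is on the shift between the two levels alone, not on how accurate either level is. Worked on this step, -55.7 kcal/mol less 7.1 kcal/mol makes -62.8 kcal/mol; at B3LYP-D3(BJ)/def2-SVP the calculation gives -62.9 kcal/mol, 0.1 kcal/mol away, inside the margin.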